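In `C1CC1/[CH:9]=[CH:6]/[CH:1]=[CH2:2].FC[CH:8]=[O:3]>>FC[C@@H:8]1[C@@H:9](C2CC2)[CH:6]=[CH:1][CH2:2][O:3]1`, the ring in which the bonds change holds six atoms at the saddle point, an exo one: C9, C6, C1, C2, O3 and C8. As drawn, from left to right, this step is a hetero-Diels-Alder reaction of a diene with a heterodienophile.

The drawn structures say what has to happen. The diene `[CH2:2]=[CH:1]/[CH:6]=[CH:9]/C1CC1` carries a cyclopropyl group on C9 and ends in a methylene carbon, C2. Its partner `[O:3]=[CH:8]CF` has a fluoromethyl group on the carbonyl carbon C8. Two bonds form in this step: C9-C8 closes between the two carbons that bear the substituents, and the new bond C2-O3 joins the methylene end to the carbonyl oxygen. C9-C6 and C1-C2 each drop to a single bond, C6-C1 rises to a double bond, and C8-O3 drops to a single bond. O3 then sits in the new ring between C2 and C8.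

The saddle point and the minima on both sides were optimised at B3LYP-D3(BJ)/def2-SVP. The levels M06-2X/6-31G(d) and PBE0-D3(BJ)/def2-SVP enter as single points on those geometries. How high is the barrier at each of the three levels, and what does each single-point level do to it? Unless the sentence names something else, read every energy as electronic energy at B3LYP-D3(BJ)/def2-SVP in the gas phase and every barrier as measured from the separated molecules.

For this saddle point, set against B3LYP-D3(BJ)/def2-SVP, M06-2X/6-31G(d)//B3LYP-D3(BJ)/def2-SVP raises the barrier, counted from the separated molecules, by 1.6 kcal/mol; both barriers are in electronic energy in the gas phase. The second single-point level comes next, and set against B3LYP-D3(BJ)/def2-SVP, PBE0-D3(BJ)/def2-SVP//B3LYP-D3(BJ)/def2-SVP lowers the barrier, counted from the separated molecules, by 1.4 kcal/mol; both barriers are in electronic energy in the gas phase.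

Now the barriers themselves, level by level: the barrier in electronic energy above the separated molecules in the gas phase, always with the saddle point and the minima on both sides as optimised at B3LYP-D3(BJ)/def2-SVP, comes to 20.4 kcal/mol at B3LYP-D3(BJ)/def2-SVP, 22.0 kcal/mol at M06-2X/6-31G(d) and 19.0 kcal/mol at PBE0-D3(BJ)/def2-SVP.

What separates the two ends of the step, with the ring closed in `FC[C@H]1OCC=C[C@@H]1C1CC1`? At the level of the geometries, the calculation places the step at a -26.3 kcal/mol reaction energy in electronic energy between the separate, relaxed molecules of the two sides at B3LYP-D3(BJ)/def2-SVP in the gas phase. The first single-point level gives a -33.4 kcal/mol reaction energy in electronic energy between the separate, relaxed molecules of the two sides at M06-2X/6-31G(d)//B3LYP-D3(BJ)/def2-SVP in the gas phase. The second gives a -34.4 kcal/mol reaction energy in electronic energy between the separate, relaxed molecules of the two sides at PBE0-D3(BJ)/def2-SVP//B3LYP-D3(BJ)/def2-SVP in the gas phase.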